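`C1C[C:9](=[O+:1][O-:4])C1.C[OH:3]`

Two methylene groups flank C9 in `C1C[C:9](=[O+:1][O-:4])C1`, and C9 is doubly bonded to O1, which bears the formal plus charge and is singly bonded to O4, which bears the formal minus charge. That molecule's carbon ring has four members. The partner is methanol, `C[OH:3]`, with a methyl group and H3 on O3. The whole step as drawn: `C1C[C:9](=[O+:1][O-:4])C1.C[OH:3]>>C[O:3][C:9]1([O:1][OH:4])CCC1`. The step drawn here, read from left to right, is an addition of the O-H bond of a single water or alcohol molecule across a carbonyl oxide, computed in the gas phase.

On the right stands one molecule, `C[O:3][C:9]1([O:1][OH:4])CCC1`. C9-O3 is a new bond and O4-H3 is a new bond, while O3-H3 is lost: H3 passes from O3 to O4. C9-O1 drops to a single bond. On the product side C9 carries the methoxy group through O3 and the hydroperoxy group through O1, besides its two ring neighbours. O1 and O4 bear no formal charge there, and O3 is bonded to the methyl carbon and C9.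

By reaction energy is meant the difference between the separate, relaxed molecules of the two sides; the geometries come from B3LYP-D3(BJ)/def2-SVP and stay the same at both levels; electronic energies in the gas phase are used throughout. From B3LYP-D3(BJ)/def2-SVP to B3LYP-D3(BJ)/def2-TZVP this step's reaction energy goes from -51.7 kcal/mol to -43.3 kcal/mol: the reaction energy shifts by +8.4 kcal/mol. Over 95 counted steps of this class, the shift has a median of +8.8 kcal/mol, eight of ten from +6.6 kcal/mol to +10.3 kcal/mol; this step is among those counted and lies inside that span. As to a further step of the class, add 8.8 kcal/mol to the value at B3LYP-D3(BJ)/def2-SVP, and the result estimates that step's reaction energy at B3LYP-D3(BJ)/def2-TZVP; 2.2 kcal/mol is the margin, as far as that span reaches from the median; it is the shift's spread that the margin measures: how near either level comes to the true value is another matter. This step by the rule: -51.7 kcal/mol plus 8.8 kcal/mol comes to -42.9 kcal/mol; the calculation at B3LYP-D3(BJ)/def2-TZVP has -43.3 kcal/mol, 0.4 kcal/mol away, inside the margin.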